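`[Rh+2:4]<-1<-2<-3<-4(<-[n:1]5c(c(nc(C(=O)NC(C)C)c5)-c5ccc(C)cc5)-c5ccc(C)c[cH:6]5)(<-[cH]5[cH]4[cH]3[cH-]1[cH]52)[O:2]C(=[O:3])C`

Both sides of the step keep the pyrazine on Rh4 through N1. The amide with its isopropyl group stays as drawn, and the second tolyl group rides along with it. The tolyl ring that carries C6 hangs on the pyrazine carbon next to N1, and that ring is where I look. Here is the step: `[Rh+2:4]<-1<-2<-3<-4(<-[n:1]5c(c(nc(C(=O)NC(C)C)c5)-c5ccc(C)cc5)-c5ccc(C)c[cH:6]5)(<-[cH]5[cH]4[cH]3[cH-]1[cH]52)[O:2]C(=[O:3])C>>[Rh+2:4]<-1<-2<-3<-45(<-[O:2]=C(C)[OH:3])(<-[n:1]6c(-c7ccc(c[c:6]57)C)c(nc(C(NC(C)C)=O)c6)-c5ccc(C)cc5)<-[cH]5[cH]1[cH]2[cH]3[cH-]54`. What happens here is a carbon-hydrogen cleavage at rhodium in which a bound carboxylate takes the hydrogen. At the start Rh4 bears cyclopentadienyl and acetate. In the drawing Rh4-C6 and H6-O3 form while C6-H6 breaks. At the start C6 is within reach of Rh4, a contact that is not drawn. The system is a cation with one charge, treated without a counterion. The origin of geometries and energies is a neural network potential, OrbMol v2. The start is the form with one carboxylate arm free, and the cost of reaching it from the chelate is not counted. After the step I find acetic acid on Rh4 through O2, with the former H6 on O3.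

The forecaster saw the drawing, the type of step and a note on the start, and no number. It reasoned that a cationic rhodium with a bare ring and no donating methyl groups would be quite electrophilic, which would acidify the carbon-hydrogen bond at C6 and favour the side-on contact already present. It judged that the aryl ring still had to turn toward the pyrazine to complete the metal ring, but that the existing contact had paid for much of this, leaving mainly the cost of turning O3 toward H6 and stretching the bond. It gave the electron-poor pyrazine with its amide a somewhat weak hold that kept the metal hungry, allowed the neighbouring tolyl group only mild crowding, and settled on a modest barrier. It pictured a concerted, cyclic saddle with the metal-carbon bond largely formed and the proton in mid-transfer, somewhat nearer carbon. For the end it weighed a strong aryl-metal bond and an oxygen-hydrogen bond against the lost carboxylate-metal and carbon-hydrogen bonds, with acetic acid left on the metal through its carbonyl oxygen as a weaker ligand, partly offset by its hydroxyl group touching the aryl carbon. Losing an anionic oxygen donor from a cation looked costly, so it called the step close to thermoneutral and slightly uphill.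

Now I turn to the calculation, and I take the metal first. At the saddle point Rh4-C6 reads 2.19 Å; it is 2.49 Å before the step and 2.02 Å after the step. On Rh4-C6 in the transition structure the forecaster gave 2.17 Å, which is 0.02 Å too short. Next I follow the hydrogen. C6-H6 moves from 1.09 Å before the step to 1.29 Å at the saddle point. For C6-H6 in the transition structure the forecast stood at 1.34 Å, 0.05 Å too long. At the saddle point H6-O3 is 1.38 Å, after the step 0.98 Å. The angle C6-H6-O3 measures 165° at the saddle. Then I check the angles at the metal. The angle O2-Rh4-C6 is 101° in the transition structure. The angle N1-Rh4-C6 goes from 78° at the saddle point to 79° after the step. I read the bonds that stay in place last. Rh4-N1 moves from 2.08 Å before the step to 2.08 Å at the transition state and to 2.07 Å after the step. Rh4-O2 is 2.06 Å in the transition state, against 2.02 Å before the step and 2.14 Å after the step.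

Energies come at the end. OrbMol v2 imitates ωB97M-V/def2-TZVPD; a small network taught at this level on like steps corrected its electronic energies. Electronic energies hold no zero-point energy, while a hydrogen moves in this step. Values are gas-phase electronic energy, measured from the first minimum. The step crosses an activation barrier of 5.6 kcal/mol. The barrier comes from a single starting conformer. For the barrier the forecast was 11.0 kcal/mol, 5.4 kcal/mol too high. The step ends 12.6 kcal/mol below its start. The guess for end minus start, 1.5 kcal/mol, lay 14.1 kcal/mol too high.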